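Which bonds change in `[H]/N=[CH:8]/[C:5](N)=[CH:7]\C>>C[CH2:7][C:5](N)=[C:8]=N`, and what does its barrier come to in two kinds of calculation?

Let us take it patiently. C7-H8 has to be made and C8-H8 has to be broken, and two carbon-carbon bonds, C5-C8 and C5-C7, change their order. A carbon-hydrogen bond forms, a carbon-hydrogen bond breaks, a carbon-carbon single bond becomes a double bond and a carbon-carbon double bond becomes a single bond: this step and the other members of its class, steps that start from one molecule, taken from a public data set and computed anew, share this pattern of bonds. The class takes in which changing bonds share an atom and leaves out all else in a structure; in size the members go up to 8 non-hydrogen atoms.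

The reactant is an open chain of four carbons capped by an imine nitrogen, which bears one hydrogen. C8 carries that nitrogen through a double bond, and it also carries H8 and a single bond to C5. C5 is the middle atom of the three reacting carbons: it bears an amino group and is double-bonded to C7. C7 bears one hydrogen and the methyl group that ends the chain. H8 has to travel from C8 to C7, two atoms joined only through C5. At the saddle point the reacting atoms C5, C7, C8 and H8 form a ring of four atoms. C5-C8 rises to a double bond, and C5-C7 drops to a single bond. The product is a ketenimine: C8 now stands between two double bonds, one to C5 and one to the nitrogen, and bears no hydrogen, while C7 has become a saturated carbon with two hydrogens and the methyl group.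

Gas phase, electronic energies, barriers from the minimum at the reactant end of the path; the geometries come from B3LYP-D3(BJ)/def2-SVP. Between B3LYP-D3(BJ)/def2-SVP and ωB97M-V/def2-TZVP this step's barrier moves by +2.7 kcal/mol: from 72.2 kcal/mol to 74.9 kcal/mol. In its class, 194 steps computed alike, the same change comes to +2.6 kcal/mol in the median and to between +1.6 kcal/mol and +4.5 kcal/mol in eight of ten: this step lies inside that span. The barrier at ωB97M-V/def2-TZVP of a next step computed alike is estimated by its barrier at B3LYP-D3(BJ)/def2-SVP with the class's median added, give or take 1.9 kcal/mol: eight of ten or more of the counted steps lay inside. Left as it stands, this step's 72.2 kcal/mol at B3LYP-D3(BJ)/def2-SVP lies 2.7 kcal/mol from its barrier at ωB97M-V/def2-TZVP; the class's median added gives a sum of 74.8 kcal/mol, 0.1 kcal/mol away: within the allowance. This step belongs to the 194 steps counted.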